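Start with what is drawn in `[H]/N=C\[C:1](=[C:6]=C)[NH:9][C:3](=O)O`. C1 carries three things: an aldimine carbon on one side, the nitrogen N9 on another, and a double bond to C6. C6 is the middle carbon of an allene, doubly bonded to C1 and to a terminal methylene carbon. N9 bears one hydrogen and the carboxyl carbon C3, which has its carbonyl oxygen and its hydroxyl group.

Now the product, `[H]/N=C\[C:1]([C:6](=C)[C:3](=O)O)=[N:9]/[H]`. The carboxyl group has left the nitrogen and sits on carbon. C3-N9 breaks and C3-C6 forms. C1-N9 rises to a double bond, and N9 keeps its hydrogen. C1-C6 drops to a single bond, while C6 keeps its double bond to the methylene carbon. The whole change is a shift of the carboxyl group from N9 across C1 to C6.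

The atoms that take part are C3, N9, C1 and C6, and at the saddle point they form a ring of four atoms. The saddle point and the minima on both sides of it were optimised at B3LYP-D3(BJ)/def2-SVP, and every other level named below is a single point on those structures.

What does it cost to pass the carboxyl carbon from nitrogen to carbon through that ring? And how far does the answer depend on the level that is asked? For the bookkeeping, energies are given in electronic energy at B3LYP-D3(BJ)/def2-SVP in the gas phase, unless something else is named, and a barrier is counted from the minimum at the reactant end of the path.

At the geometry's own level the shift of the carboxyl group comes with a barrier of 58.0 kcal/mol in electronic energy above the minimum at the reactant end of the path at B3LYP-D3(BJ)/def2-SVP in the gas phase. Between the two ends the same level finds a reaction energy of -1.9 kcal/mol in electronic energy between the minima at the two ends of the path at B3LYP-D3(BJ)/def2-SVP in the gas phase.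

Next, the same level with the dispersion term left out. The single points yield a barrier of 58.2 kcal/mol in electronic energy above the minimum at the reactant end of the path at B3LYP/def2-SVP//B3LYP-D3(BJ)/def2-SVP in the gas phase. For the term itself, at B3LYP-D3(BJ)/def2-SVP, in electronic energy, the D3(BJ) dispersion term moves the barrier, counted from the minimum at the reactant end of the path, by 0.2 kcal/mol, which counts as about the same. The two ends are then separated by a reaction energy of -0.8 kcal/mol in electronic energy between the minima at the two ends of the path at B3LYP/def2-SVP//B3LYP-D3(BJ)/def2-SVP in the gas phase.

The remaining level changes both the method and the basis set. Its single points put a barrier of 61.3 kcal/mol in electronic energy above the minimum at the reactant end of the path at M06-2X/def2-TZVP//B3LYP-D3(BJ)/def2-SVP in the gas phase on the step, along with a reaction energy of -1.3 kcal/mol in electronic energy between the minima at the two ends of the path at M06-2X/def2-TZVP//B3LYP-D3(BJ)/def2-SVP in the gas phase. As for the barrier, set against B3LYP-D3(BJ)/def2-SVP, M06-2X/def2-TZVP//B3LYP-D3(BJ)/def2-SVP raises the barrier, counted from the minimum at the reactant end of the path, by 3.3 kcal/mol, both in electronic energy in the gas phase.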